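`O=C1NC(=O)/C(=C/c2ccc(OCC(=O)c3c[c:5]c(OC[CH:7]=[CH2:2])c(c3)C(N)=O)cc2)S1`

How far apart do C2 and C5 stand at the transition state of the step `O=C1NC(=O)/C(=C/c2ccc(OCC(=O)c3c[c:5]c(OC[CH:7]=[CH2:2])c(c3)C(N)=O)cc2)S1>>c1[c:5]2[CH2:2][CH:7]COc2c(cc1C(=O)COc1ccc(/C=C2/C(=O)NC(S2)=O)cc1)C(N)=O`? The step is a closure of a six-membered ring by an aryl radical onto an allyl group. In the reactant, C5 is a ring carbon that bears the unpaired electron and no hydrogen. One ring neighbour of C5 carries the ether oxygen of the allyl group, and the next ring carbon beyond it carries the primary amide group. The long side chain with the sulfur-containing five-membered ring is attached through its ketone carbon meta to C5. From the ether oxygen, the allyl chain runs through a methylene group to C7, which is double-bonded to the terminal methylene carbon C2. Which bonds have to change? C2-C5 forms, and C2-C7 falls to a single bond, leaving the unpaired electron on C7 in the product as drawn. How much of this change appears at the saddle point? The reactant has C2-C7 measuring 1.32 Å at the reactant end. The transition state has C2-C5 measuring 2.31 Å in the transition structure, alongside C2-C7 measuring 1.34 Å in the transition structure. The product has C2-C5 measuring 1.51 Å in the path's last minimum, alongside C2-C7 measuring 1.48 Å at the product end. What is the barrier, and where does the step finish in energy? For these energies, numbers mean gas-phase free energy (298 K, 1 atm, low modes after Grimme), measured from the starting minimum. A neural network potential named OrbMol v2 supplied both energies and geometries. The ring closure has an 8.7 kcal/mol barrier. The calculation places the step at a reaction energy of -36.3 kcal/mol, between the path's two minima. The barrier is that of a single starting conformer. The potential was trained to match ωB97M-V with def2-TZVPD.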